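`COC[C:7]1=[CH:6][C:4](=O)[C@H:2]1[Si](C)(C)C>>COC/[C:7]([CH:6]=[C:4]=O)=[CH:2]/[Si](C)(C)C`

`CC(C)[C:7]1=[CH:6][C:4](=O)[C@@H:2]1[Si](C)(C)C>>CC(C)/[C:7]([CH:6]=[C:4]=O)=[CH:2]/[Si](C)(C)C`

The pair shown is made of two reactions of a single class: from left to right as drawn, an electrocyclic ring opening of a cyclobutenone to a vinylketene each time.

Common to the methoxymethyl member and the isopropyl member is the left-hand skeleton: a four-membered carbon ring that holds a carbonyl group and a ring double bond. The ring atoms run C2, C4, C6, C7 and back to C2; C4 carries the carbonyl oxygen, C6 carries one hydrogen, and C2 carries one hydrogen and the trimethylsilyl group. The right-hand side of each reaction is an open chain with no ring. There, C4 has double bonds to its oxygen and to C6, C6 is bonded to C7, and C7 has a double bond to C2, the carbon with the trimethylsilyl group. In both reactions C4-C2 breaks. C4-C6 rises to a double bond, C7-C2 rises to a double bond, and C6-C7 drops to a single bond. The group that is changed stands on C7 on both sides of each reaction. The methoxymethyl member has a methoxymethyl group there, bonded through its methylene carbon; the isopropyl member has an isopropyl group, bonded through the carbon that bears its two methyl groups. C7 is an atom whose bonds change, and C2 and C6 are its neighbours on each side.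

One definition serves both members: right-hand side less left-hand side, taken between the reactant and the product, each at its lowest located minimum; the same structures, those optimised at B3LYP-D3(BJ)/def2-SVP, are used at both levels; lower means more negative or less positive, and a lower member is named only where the two differ by more than 1.0 kcal/mol; neither the kind of energy nor the medium changes: each number is an electronic reaction energy in the gas phase. For the reaction energy at B3LYP-D3(BJ)/def2-SVP the calculation returns -3.9 kcal/mol for the methoxymethyl member and 1.0 kcal/mol for the isopropyl member, so that the methoxymethyl member lies 4.9 kcal/mol lower. The methoxymethyl member's reaction energy at B3LYP-D3(BJ)/def2-TZVP amounts to -7.1 kcal/mol, the isopropyl member's to -1.6 kcal/mol; the difference comes to 5.5 kcal/mol, and the lower value belongs to the methoxymethyl member. The difference, the isopropyl member's reaction energy less the methoxymethyl member's, is itself a reaction energy: that of a formal exchange, the isopropyl member's reaction run forwards and the methoxymethyl member's run backwards. The step from B3LYP-D3(BJ)/def2-SVP to B3LYP-D3(BJ)/def2-TZVP changes the reaction energy of the methoxymethyl member by -3.2 kcal/mol and that of the isopropyl member by -2.6 kcal/mol: the difference goes from +4.9 kcal/mol to +5.5 kcal/mol, a change of 0.6 kcal/mol. For this class the count runs over 350 pairs, which draw on 307 reactions: the median sizes are 1.9 kcal/mol for the shift of a reaction energy and 0.7 kcal/mol for the change of a difference; in eight pairs out of ten the change stays at 1.4 kcal/mol or less; 259 pairs can be ranked at B3LYP-D3(BJ)/def2-SVP, and at B3LYP-D3(BJ)/def2-TZVP the ranking is unchanged in 220, reversed in none and lost, as too close, in 39; that count includes this pair. For one more pair from the class, carry the difference at B3LYP-D3(BJ)/def2-SVP over unchanged; eight times out of ten the difference at B3LYP-D3(BJ)/def2-TZVP lies within 1.4 kcal/mol of that; of the 259 ranked pairs the ranking survives in 220; for a single reaction energy the median shift is 1.9 kcal/mol, two times the difference's 0.7 kcal/mol or more; the 1.4 kcal/mol reflects how the differences scatter, not how accurate either level is. For this pair the rule is off by 0.6 kcal/mol, a miss within the 1.4 kcal/mol that covers eight pairs in ten; and the methoxymethyl member keeps the lower reaction energy from B3LYP-D3(BJ)/def2-SVP to B3LYP-D3(BJ)/def2-TZVP.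

How often such an estimate holds was counted on some computed cases of the class; for further cases it may hold less often.

B3LYP-D3(BJ)/def2-TZVP puts the reaction energies too low: on the same geometries ωB97M-V/def2-TZVP gives -2.5 kcal/mol for the methoxymethyl member and +3.3 kcal/mol for the isopropyl member. In electronic energy the step for the isopropyl member is therefore uphill, not downhill.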